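What could the forecaster see? It saw the structures, the bonds that change, the level and the medium; it saw no number of the calculation. The reaction as drawn is `O=[c:2]1[o:7][n:3][c:1](-[c:6]2ccc(-c3ncco3)s2)[o:8]1>>O=[C:2]=[O:7].c1coc(-c2cc[c:6]([N:3]=[C:1]=[O:8])s2)n1`. As drawn, from left to right, this step is a loss of carbon dioxide from a dioxazolone to an isocyanate (the Lossen type).

What does the drawing alone settle? The five-membered ring of `O=[c:2]1[o:7][n:3][c:1](-[c:6]2ccc(-c3ncco3)s2)[o:8]1` holds C1, O8, C2, O7 and N3, and C6, a carbon of the thiophene ring, is joined to C1. The thiophene also carries an oxazole ring. N3-O7, C2-O8 and C6-C1 break, and C6-N3 forms. C2 leaves with O7 and its outer oxygen as carbon dioxide, `O=C=O`, while C1, N3 and O8 make up the isocyanate group of `O=C=Nc1ccc(-c2ncco2)s1`. The drawing cannot settle how high the climb is, or how the four bonds stand at the saddle point.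

The forecaster reasoned that C6 would shift to N3 while the ring fell apart. It expected the pi system of the thiophene to donate toward N3 as N3-O7 lengthened. The forecaster argued that this should ease the climb. The forecaster judged that three bonds had to weaken before C6-N3 gave back much energy, and that this should weigh against that ease. Between those two effects it guessed a figure for the barrier. The forecaster pictured C2-O8 stretched beyond a single bond but short of gone. It also expected C6-N3 to be still long. Balanced breaking and forming should place the transition state centrally along the path.

Now the energies. Unless something else is named, an energy here is an electronic energy at PBE0-D3(BJ)/def2-SVP on geometries from B3LYP-D3(BJ)/def2-SVP in the gas phase and a barrier is counted from the minimum at the reactant end of the path. For the whole step the calculation gives a -38.5 kcal/mol reaction energy at PBE0-D3(BJ)/def2-SVP//B3LYP-D3(BJ)/def2-SVP in the gas phase, in electronic energy, between the minima at the two ends of the path. What has to be known next is the height of the climb, and how firm that height is. What does a continuum medium do to it? Going from the gas phase to a conductor-like polarizable continuum model of acetonitrile at B3LYP-D3(BJ)/def2-SVP, in electronic energy, moves the barrier, counted from the reactant at its lowest located minimum, by 0.5 kcal/mol: the two values count as about the same. What does the choice of method do? Level after level on the same structures (the saddle point and the minima on both sides, from B3LYP-D3(BJ)/def2-SVP), the barrier in electronic energy above the minimum at the reactant end of the path in the gas phase reads 40.1 kcal/mol at B3LYP-D3(BJ)/def2-SVP, 39.3 kcal/mol at B3LYP/6-31G(d), 45.5 kcal/mol at M06-2X/6-311+G(d,p), 50.9 kcal/mol at M06-2X/6-31G(d) and 47.5 kcal/mol at PBE0-D3(BJ)/def2-SVP. The blind forecast of 33.0 kcal/mol for the barrier in electronic energy above the minimum at the reactant end of the path at PBE0-D3(BJ)/def2-SVP//B3LYP-D3(BJ)/def2-SVP in the gas phase proved 14.5 kcal/mol too low.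

What has to be checked next is the saddle point itself. The optimised structure has a single imaginary frequency of 420i cm-1. Which bonds stretch in that mode? N3-O7 makes up 42% of the stretching of the four forming and breaking bonds in the imaginary mode, and C2-O8 makes up 38% of the stretching of the four forming and breaking bonds in the imaginary mode. C6-N3 makes up 19% of the stretching of the four forming and breaking bonds in the imaginary mode, and C6-C1 makes up 0% of the stretching of the four forming and breaking bonds in the imaginary mode.

How long is the new bond there? The yardstick is the product, with C6-N3 measuring 1.37 Å at the product end of the path. The saddle point has C6-N3 measuring 2.11 Å at the transition state. The forecast of 2.10 Å for C6-N3 proved 0.01 Å too short, which counts as a hit.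

And the ring bond to O8? The reactant has C2-O8 measuring 1.39 Å at the reactant end of the path. The saddle point has C2-O8 measuring 2.05 Å at the transition state. The forecast of 1.85 Å for C2-O8 proved 0.20 Å too short.

Two bonds remain to be looked at. The ring bond to nitrogen runs from N3-O7 measuring 1.41 Å at the reactant end of the path to N3-O7 measuring 1.94 Å at the transition state. The bond that ties the thiophene to the ring runs from C6-C1 measuring 1.44 Å at the reactant end of the path to C6-C1 measuring 1.50 Å at the transition state.

Lengths leave open how far each bond has come, and for that a measure of bonding is needed. Bond orders are Wiberg bond orders in the IAO basis and charges are IAO charges, at B3LYP-D3(BJ)/def2-SVP. At the saddle point, the bond order of N3-O7 at the transition state, 0.35, is smaller than that of C6-C1, 0.90, and the bond order of N3-O7 at the transition state, 0.35, is larger than that of C2-O8, 0.24. How far has each bond travelled on its way? C6-N3 has covered 16% of the way to its product bond order at the transition state, and C6-C1 has covered 18% of the way to its product bond order. N3-O7 has covered 65% of the way to its product bond order, and C2-O8 has covered 76% of the way to its product bond order. On average the four forming and breaking bonds stand at 44% of their change in bond order, with a synchronicity of 0.60 at the transition state. The blind forecast that the transition state would be central holds: the transition state is central.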